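`Nc1c[nH:8][c:2](N)[cH:3]1`

Two bonds to deal with. C2-H3 forms. C3-H3 breaks. That is the whole event as drawn: one hydrogen, H3, steps from C3 to the neighbouring ring carbon C2.

I write the step down to keep the labels straight: `Nc1c[nH:8][c:2](N)[cH:3]1>>NC1=[C-:3][C@H:2](N)[NH:8][CH+]1`. The starting ring is `Nc1c[nH:8][c:2](N)[cH:3]1`. It has five members. C2 carries an amino group and is bonded to N8 and to C3. C3 carries H3. I move H3 across. Now I have `NC1=[C-:3][C@H:2](N)[NH:8][CH+]1`. C2 holds four single bonds: to the former H3, to its amino group, to N8, to C3. C3 has no hydrogen and is drawn with a negative formal charge. The carbon on the other side of N8 is drawn with a positive formal charge. The molecule as a whole stays neutral.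

What does the saddle point look like? The reacting atoms C2, C3 and H3 form a ring of three atoms there. H3 bridges the two carbons on its way over.

Now I need energies, and I need to fix the convention: the level is B3LYP-D3(BJ)/def2-SVP in the gas phase and the energies are given in electronic energy, unless something else is named; a barrier is counted from the minimum at the reactant end of the path. The saddle point and the minima on both sides were optimised there, and each of the other levels is a single point on those structures.

My questions. How much does the barrier move when I go to another level? Which way does it move? I take the levels one by one, starting with the sibling of the geometry's own level.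

I commit to the shifts. Set against B3LYP-D3(BJ)/def2-SVP, B3LYP/def2-SVP//B3LYP-D3(BJ)/def2-SVP moves the barrier, counted from the minimum at the reactant end of the path, by 0.0 kcal/mol, which counts as about the same, both in electronic energy in the gas phase. Done, next level. Set against B3LYP-D3(BJ)/def2-SVP, M06-2X/def2-TZVP//B3LYP-D3(BJ)/def2-SVP moves the barrier, counted from the minimum at the reactant end of the path, by 0.3 kcal/mol, which counts as about the same, both in electronic energy in the gas phase. Done, one left. Set against B3LYP-D3(BJ)/def2-SVP, ωB97M-V/def2-TZVP//B3LYP-D3(BJ)/def2-SVP lowers the barrier, counted from the minimum at the reactant end of the path, by 2.8 kcal/mol, both in electronic energy in the gas phase.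

Now the heights themselves, in the same order of levels. How high is the climb for this hydrogen shift? According to the calculation, the barrier in electronic energy above the minimum at the reactant end of the path in the gas phase, always with the saddle point and the minima on both sides as optimised at B3LYP-D3(BJ)/def2-SVP, comes to 72.4 kcal/mol at B3LYP-D3(BJ)/def2-SVP, 72.4 kcal/mol at B3LYP/def2-SVP, 72.1 kcal/mol at M06-2X/def2-TZVP and 69.6 kcal/mol at ωB97M-V/def2-TZVP.

And where does the path end, relative to its start? I keep the same order again. For the geometry's own level the calculation gives a 65.6 kcal/mol reaction energy in electronic energy between the minima at the two ends of the path at B3LYP-D3(BJ)/def2-SVP in the gas phase. Next comes a 65.7 kcal/mol reaction energy in electronic energy between the minima at the two ends of the path at B3LYP/def2-SVP//B3LYP-D3(BJ)/def2-SVP in the gas phase. Then the calculation gives a 65.5 kcal/mol reaction energy in electronic energy between the minima at the two ends of the path at M06-2X/def2-TZVP//B3LYP-D3(BJ)/def2-SVP in the gas phase. The remaining level yields a 62.5 kcal/mol reaction energy in electronic energy between the minima at the two ends of the path at ωB97M-V/def2-TZVP//B3LYP-D3(BJ)/def2-SVP in the gas phase.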